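In `CO[B:7](OC)[CH2:9]/[CH:2]=[CH:4]/c1ccc(Cl)cc1>>CO[B:7](OC)[C@@H:4](c1ccc(Cl)cc1)[CH:2]=[CH2:9]`, B7-C4 forms. In the same step, B7-C9 breaks. As drawn, from left to right, this step is a 1,3-borotropic shift of an allylboron compound. The reactant is built on a chain of three carbons: C9, C2 and C4. At one end of this chain, the methylene carbon C9 carries boron. B7 has three neighbours, namely C9 and the oxygens of two methoxy groups. C9 is joined by a single bond to C2, and C2 is joined by a double bond to C4, with the chain and the ring drawn trans across it. C2 and C4 each bear one hydrogen. C4, at the other end of the chain, also bears a benzene ring, and that ring carries a chlorine atom para to C4. The reactant as drawn has no stereocentre. The carbon skeleton stays intact: no carbon-carbon bond forms or breaks, and the chain keeps its three atoms in their drawn sequence. Along the chain, C9-C2 rises to a double bond and C2-C4 drops to a single bond. The methoxy groups remain on B7, and the ring remains on C4. What is new in the product is a terminal alkene, with C9 as its methylene end, and a bond from boron to C4. C4 now bears boron, hydrogen, the ring and C2, and it is drawn as a stereocentre with one defined configuration. Counted from the reactant at its lowest located minimum: electronic energies, gas phase, geometries from B3LYP-D3(BJ)/def2-SVP throughout. At B3LYP-D3(BJ)/def2-SVP this step's barrier is 42.8 kcal/mol, at ωB97M-V/def2-TZVP 41.5 kcal/mol: a move by -1.3 kcal/mol. Among the 49 steps of its class computed alike the median move is -1.6 kcal/mol; between -2.9 kcal/mol and -0.7 kcal/mol lie eight of ten: this step lies inside that span. For a next step of this class computed alike: add the class's median to the barrier at B3LYP-D3(BJ)/def2-SVP and allow for 1.3 kcal/mol: in eight of ten or more of these steps the sum lay that near the barrier at ωB97M-V/def2-TZVP. This step's own sum, 41.2 kcal/mol, misses its barrier at ωB97M-V/def2-TZVP by 0.3 kcal/mol: within the allowance; taken as it is, the barrier at B3LYP-D3(BJ)/def2-SVP misses that at ωB97M-V/def2-TZVP by 1.3 kcal/mol; this step is itself among the 49 steps counted.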